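The step `CC(C)(C)O[C@H:2]1[CH:7]=[CH:5][CH:6]=[CH:1]1>>CC(C)(C)O[C:2]1=[CH:7][CH:5]=[CH:6][CH2:1]1` starts from a five-membered ring of carbon atoms. C2 is the one saturated carbon of that ring: it carries a tert-butoxy group through the oxygen atom, and it carries the hydrogen H2. The ring neighbours of C2 are C1 and C7, each with one hydrogen of its own and each in a double bond, C1 to C6 and C7 to C5. C5 and C6 are joined by a single bond and bear one hydrogen each, so the four carbons C7, C5, C6 and C1 make up a diene closed into the ring through C2. Neither structure bears a formal charge. On the product side the oxygen is still bonded to C2, and the tert-butyl part of the group is unchanged. C2 now has no hydrogen and stands in a double bond to C7, a further double bond joins C5 and C6, and C1 bears two hydrogens, the former H2 being one of them. C1 and C2 are neighbours in the ring on both sides of the arrow, so the hydrogen passes from one ring carbon to the adjacent one. Every ring bond along the chain from C2 through C7, C5 and C6 to C1 changes its order as drawn, so the two double bonds take new places in the ring while the ring itself stays closed. The saturated position thus passes from the carbon with the oxygen to the carbon next to it.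

Energies are electronic, at B3LYP-D3(BJ)/def2-SVP; the barrier is counted from the minimum at the reactant end of the path; each number in a solvent rests on single points at the gas-phase geometries and is set against the gas phase; 0.5 kcal/mol or less counts as about the same. The calculation gives the shift of H2 from C2 to C1 a barrier of 21.5 kcal/mol in the gas phase. In the conductor-like model acetonitrile lowers the barrier by 0.6 kcal/mol and toluene lowers it by 0.3 kcal/mol: the second counts as about the same as in the gas phase. In SMD acetonitrile lowers the barrier by 1.3 kcal/mol and toluene lowers it by 0.8 kcal/mol. Between the conductor-like model and SMD the barrier differs most for acetonitrile: by 0.7 kcal/mol, SMD's being the lower. The charges are IAO charges. The named atoms are the ring carbons C1, C2, C5, C6 and C7 and the hydrogen H2: H2-C2 breaks, H2-C1 forms, C2-C7 and C5-C6 rise to double bonds, and C7-C5 and C6-C1 drop to single bonds. Signs aside, the named atoms bear 0.31 e more charge at the transition state than at the reactant end of the path. Of every 100 steps computed alike whose named atoms bear over 0.10 e more charge, signs aside, at the transition state, acetonitrile in the conductor-like model lowers the barrier in 64, leaves it about the same in 21 and raises it in 15: this step is one of the 64 with the lower barrier; in SMD acetonitrile lowers this step's barrier.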